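`CC(=O)[C:4](C)=[N+:7]=[N-:2].C[C:9](C)=[N:3]C(F)(F)F`

The ring in which the bonds change has five atoms, C4, N7, N2, N3 and C9, and the case under discussion is drawn as `CC(=O)[C:4](C)=[N+:7]=[N-:2].C[C:9](C)=[N:3]C(F)(F)F>>CC(=O)[C@@:4]1(C)[N:7]=[N:2][N:3](C(F)(F)F)[C:9]1(C)C`.

As drawn, from left to right, this step is a 1,3-dipolar cycloaddition of a diazo compound to an imine.

Partner A is `CC(=O)[C:4](C)=[N+:7]=[N-:2]`, which bears N2, C4 and N7, and partner B is `C[C:9](C)=[N:3]C(F)(F)F`, which bears N3 and C9. In partner A, C4 carries a methyl group and a carbonyl group with a methyl group of its own, while N7 bears a formal positive charge and N2 a formal negative one. In partner B, C9 carries two methyl groups and N3 carries the trifluoromethyl group. The drawing demands two new bonds, C4-C9 and N2-N3, and these close the ring. C4-N7 drops to a single bond, and so does C9-N3, whereas N7-N2 is drawn as a double bond on both sides. In the product, N7 and N2 carry no formal charge.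

Three matters remain open. How has the ring taken shape at the transition state, how do the two partners relate electronically, and how high is the barrier?

The carbonyl group on C4 is s-trans at the transition state. The optimised structure has 2.03 Å for C4-C9 and 2.10 Å for N2-N3 at the transition state. Beside these stand a C4-C9 distance of 1.57 Å at the product end of the path and an N2-N3 distance of 1.37 Å.

Which of the two new bonds has come further? Bond orders are Wiberg bond orders in the IAO basis and charges are IAO charges, at B3LYP-D3(BJ)/def2-SVP. At the transition state, N2-N3 is less advanced than C4-C9. In terms of progress, C4-C9 has covered 55% of the way to its product bond order at the transition state, and N2-N3 has covered 31% of the way to its product bond order. On average the two forming bonds stand at 43% of their change in bond order, and the transition state is central.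

What of the bonds already present in the partners? Among them, the saddle point has C4-N7 with a bond order of 1.07 at the transition state, C9-N3 with a bond order of 1.32 and N7-N2 with a bond order of 2.35.

Which pairing of frontier orbitals lies closer in energy? The gap from the HOMO of partner A to the LUMO of partner B at B3LYP-D3(BJ)/def2-SVP, 5.3 eV, is smaller than the gap from the HOMO of partner B to the LUMO of partner A at B3LYP-D3(BJ)/def2-SVP, 5.8 eV.

What happens to the charges at the two ends of the forming carbon-carbon bond? At one end they run from -0.10 e on C4 at the reactant end of the path to -0.01 e on C4 at the transition state. At the other end they run from 0.26 e on C9 at the reactant end of the path to 0.16 e on C9 at the transition state.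

The energy remains to be considered, and along the path the bonds change in one stage. Unless something else is named, barriers are counted from the separated molecules and given in electronic energy, in the gas phase, at ωB97X-D/def2-SVP//B3LYP-D3(BJ)/def2-SVP. For the climb, the calculation gives a barrier that comes to 19.6 kcal/mol above the separated molecules, in electronic energy at ωB97X-D/def2-SVP//B3LYP-D3(BJ)/def2-SVP in the gas phase. The step ends with a reaction energy of -20.3 kcal/mol between the separate, relaxed molecules of the two sides, in electronic energy at ωB97X-D/def2-SVP//B3LYP-D3(BJ)/def2-SVP in the gas phase.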